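`Brc1ccc([C:1]([C:5]2=[C:4]([CH3:3])CCC2)=[O:2])cc1>>Brc1ccc(/[C:1](=[C:5]2\CCC[C:4]2=[CH2:3])[OH:2])cc1`

`CC(C)[C:1]([C:5]1=[C:4]([CH3:3])CCC1)=[O:2]>>CC(C)/[C:1](=[C:5]1\CCC[C:4]1=[CH2:3])[OH:2]`

Each of the two reactions drawn here, read from left to right, is a [1,5] sigmatropic shift of hydrogen from a methyl group, cis to the carbonyl group, to the oxygen of an enone or enal, giving a dienol.

What stays the same in both reactions is the core: a five-membered carbocycle whose ring double bond joins C4 and C5. C4 carries the methyl carbon C3, and C5 carries the carbonyl carbon C1, with O2 as the carbonyl oxygen. C3, C4, C5, C1 and O2 therefore form an unbroken chain from the methyl group to the oxygen. The other three ring atoms are methylene groups, and no bond to them changes in the drawing. In the 4-bromophenyl member and in the isopropyl member alike, H3 passes from C3 to O2: the H3-O2 bond forms and the H3-C3 bond breaks. Along the chain, C3-C4 rises to a double bond, C5-C1 rises to a double bond, C4-C5 drops to a single bond and C1-O2 drops to a single bond. The one group that is changed sits on C1. In the 4-bromophenyl member, C1 is bonded to a benzene ring that bears bromine at the para position; in the isopropyl member, C1 is bonded to the central carbon of the isopropyl group. C1 belongs to the chain and is directly bonded to O2, the atom that receives H3, while the group itself holds none of the named atoms. Each product is a dienol, with the hydroxyl group of O2 and H3 on C1, an exocyclic double bond between C5 and C1, and an exocyclic methylene group, C3, on C4.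

A gap is called only where it is larger than 1.0 kcal/mol; the zero of both barriers is the reactant at its lowest located minimum; every barrier below is an electronic energy in the gas phase; the geometries come from B3LYP-D3(BJ)/def2-SVP for both levels.

At B3LYP/def2-SVP the barrier is 27.9 kcal/mol for the 4-bromophenyl member and 29.5 kcal/mol for the isopropyl member, a gap of 1.6 kcal/mol with the 4-bromophenyl member as the lower.

The 4-bromophenyl member's barrier stands at 28.2 kcal/mol and the isopropyl member's at 29.2 kcal/mol at B3LYP-D3(BJ)/def2-SVP; the gap, 1.0 kcal/mol, is too close to call.

The 4-bromophenyl member's barrier moves by +0.3 kcal/mol from B3LYP/def2-SVP to B3LYP-D3(BJ)/def2-SVP, the isopropyl member's by -0.3 kcal/mol: the gap (the isopropyl member's barrier less the 4-bromophenyl member's) goes from +1.6 kcal/mol to +1.0 kcal/mol and so moves by 0.6 kcal/mol.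

Over 93 counted pairs, made of 86 reactions of this class, barriers move by 0.3 kcal/mol in the median, gaps by 0.2 kcal/mol, each taken without its sign; in eight of ten pairs the gap moves by 0.3 kcal/mol at most; counted over the 40 pairs whose gap is called at B3LYP/def2-SVP: the same order at B3LYP-D3(BJ)/def2-SVP in 31, the other order in none, too close to call in 9; this pair is one of those counted.

With a further pair of the class in view, what the gap is at B3LYP/def2-SVP serves as the estimate at B3LYP-D3(BJ)/def2-SVP, and eight of ten stay within 0.3 kcal/mol of that; a barrier by itself moves by 0.3 kcal/mol in the median, more than a gap (0.2 kcal/mol) but less than twice as far; none of these numbers says how accurate either level is.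

With 0.6 kcal/mol, the move of this pair's gap lies beyond the allowance of 0.3 kcal/mol; and the order that is called at B3LYP/def2-SVP cannot be called at B3LYP-D3(BJ)/def2-SVP.

How often such an estimate holds was counted on some computed cases of the class; for further cases it may hold less often.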